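`C=[C:6]([CH:2]=O)[CH2:5]N`

Look at the drawing before anything else. C6 is an alkene carbon that carries three things: the methylene end of its double bond, the formyl carbon C2 with its oxygen and H2, and the aminomethyl carbon C5 with its nitrogen. Here is the reaction as drawn: `C=[C:6]([CH:2]=O)[CH2:5]N>>C=[CH:6][C:2](=O)[CH2:5]N`. What has to happen? C5-C6 breaks and C2-H2 breaks; C5-C2 forms and C6-H2 forms. C5 and H2 swap places across the link between C2 and C6, and the reacting atoms form a ring of four atoms at the transition state. In the drawn product C2 is a ketone carbon bonded to C5 and C6.

What could you say from the structures alone? The forecaster reasoned that exchanging two groups across one bond should be very costly. It expected the migrating carbon to need a three-centre arrangement and the hydrogen a similar one. The forecaster argued that the amino lone pair should help C5 while it bridges. It expected C5-C2 to begin forming ahead of C6-H2, with H2 sliding from C2 to C6 only then. The forecaster expected the transition state to lie roughly midway. It also expected a path in two stages, with a distinct second phase for the hydrogen.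

Now follow the reaction along its path. What follows is electronic energy at B3LYP-D3(BJ)/def2-SVP in the gas phase wherever nothing else is named, with each barrier counted from the minimum at the reactant end of the path. The bond orders are of Wiberg's kind, in the IAO basis. Watch C5-C6 and C2-H2: at 1% of the stretch of the path in which the bonds change the electronic energy at B3LYP-D3(BJ)/def2-SVP in the gas phase is 31.4 kcal/mol above the minimum at the reactant end of the path, with C6-H2 at 2.22 Å (bond order 0.00), C5-C2 at 2.54 Å (0.02), C2-H2 at 1.13 Å (0.89), C5-C6 at 1.85 Å (0.80).

Where does the transition state lie? The transition state comes at 79% of the stretch of the path in which the bonds change. What do C5-C2 and C5-C6 look like at that point? At 79% of the stretch of the path in which the bonds change the electronic energy at B3LYP-D3(BJ)/def2-SVP in the gas phase is 90.3 kcal/mol above the minimum at the reactant end of the path, with C6-H2 at 1.80 Å (bond order 0.18), C5-C2 at 1.74 Å (0.64), C2-H2 at 1.17 Å (0.68), C5-C6 at 2.54 Å (0.11). On that position, the blind forecast that the transition state would be central holds: the four forming and breaking bonds have made 50% of their change in bond order at the transition state, on average: by that measure (under 40% early, over 60% late) it is central; where it lies on the way, in per cent of the stretch, is another measure.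

How high is the barrier? The calculation gives a barrier in electronic energy above the minimum at the reactant end of the path at ωB97M-V/def2-TZVP//B3LYP-D3(BJ)/def2-SVP in the gas phase that comes to 93.3 kcal/mol. Next to it stands a barrier in electronic energy above the minimum at the reactant end of the path at B3LYP-D3(BJ)/def2-SVP in the gas phase that comes to 90.3 kcal/mol. The blind forecast of 62.0 kcal/mol for the barrier in electronic energy above the minimum at the reactant end of the path at B3LYP-D3(BJ)/def2-SVP in the gas phase lies 28.3 kcal/mol under the calculated value.

Do the bonds change together or one after the other? Along the path C5-C2 lags behind C5-C6. Turn to H2: along the path C2-H2 and C6-H2 change together. As to the sequence, the blind forecast that C5-C2 would change before C6-H2 along the path has the numbers leaning in its favour: they put C5-C2 ahead, though not by enough on every measure for a firm call. The forecast that the path would run in two stages does not hold: along the path the bonds change in one stage.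

Keep your eye on C6-H2 and C5-C2: at 100% of the stretch of the path in which the bonds change the electronic energy at B3LYP-D3(BJ)/def2-SVP in the gas phase is 33.5 kcal/mol above the minimum at the reactant end of the path, with C6-H2 at 1.13 Å (bond order 0.84), C5-C2 at 1.57 Å (0.91), C2-H2 at 1.74 Å (0.06), C5-C6 at 2.49 Å (0.01). The point at 100% of that stretch is not the path's end: its energy stands 35.0 kcal/mol above the minimum at the product end of the path. The step has a reaction energy in electronic energy between the minima at the two ends of the path at B3LYP-D3(BJ)/def2-SVP in the gas phase that comes to -1.5 kcal/mol.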